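In `C[CH:6](C)[CH:3]=[C:1]=O>>C[C:6]1(C)[C:1](=O)[CH2:3]1`, C3-H6 and C6-C1 have to be made and C6-H6 has to be broken. The steps classed with this one are steps that start from one molecule, taken from a public data set and computed anew; they share one pattern of bonds with it: a carbon-carbon bond forms, a carbon-hydrogen bond forms, a carbon-hydrogen bond breaks and a carbon-carbon double bond becomes a single bond. Membership goes by the changing bonds and by which of them share an atom, not by what else the molecule bears; the largest member has 9 non-hydrogen atoms.

The reactant is a ketene with an isopropyl group on its substituted carbon. C1 is the central ketene carbon, doubly bonded to the oxygen on one side and to C3 on the other. C3 bears one hydrogen and is singly bonded to C6, the tertiary carbon of the isopropyl group. C6 carries two methyl groups and H6, the hydrogen that the step takes from it. C3-H6 is the new bond at the carbon next to C1, and C6-C1 joins the tertiary carbon to the carbon that bears the oxygen, two atoms that share no bond in the reactant. C3-C1 drops to a single bond in the same step. The product is a cyclopropanone, and what is new in it is the three-membered ring of C1, C3 and C6: C1 is now a ring carbonyl carbon, C3 a methylene carbon bearing H6 beside its own hydrogen, and C6 a ring carbon bearing the two methyl groups and no hydrogen. At the saddle point the reacting atoms C1, C3, C6 and H6 form a ring of four atoms.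

The two barriers are taken from the minimum at the reactant end of the path; one level serves throughout, B3LYP-D3(BJ)/def2-SVP, for geometries and harmonic frequencies too; free energies are for an ideal gas at 1 atm, 298.15 K; in this class one molecule passes through the saddle point. Zero-point energy, thermal enthalpy and entropy all change on the way up; the first two changes, and minus the temperature times the third, make the electronic barrier a free energy of activation. The electronic barrier of this step, 71.5 kcal/mol, becomes 69.2 kcal/mol in free energy: the correction amounts to -2.3 kcal/mol. 53 of this class's steps give a median correction of -3.0 kcal/mol; their middle four fifths span -4.1 kcal/mol to -1.1 kcal/mol; the step told here lies inside that range. With only the electronic barrier of a further step in hand: take off 3.0 kcal/mol, keep 1.9 kcal/mol as margin; at least four of five counted steps lay inside. For this step the median correction gives 68.5 kcal/mol, the computed barrier 69.2 kcal/mol: a gap of 0.7 kcal/mol, inside the margin.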